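The two reactants are `Br[C:2]#[N+:6][O-:9]` and `O=C[C:3](Br)=[CH2:8]`. In the first, C2 carries a bromine and is joined to N6, which bears the formal positive charge; O9, at the other end of the three-atom unit, bears the negative one. In the second, C8 is an unsubstituted methylene end, whereas C3 carries both a bromine and the formyl group. The product `O=C[C@@:3]1(Br)[O:9][N:6]=[C:2](Br)[CH2:8]1` contains a five-membered ring. To reach it, C2-C8 forms and O9-C3 forms, so that C3 ends up bonded to four atoms other than hydrogen. C8-C3 drops to a single bond, and C2-N6 drops from a triple to a double bond. The reacting atoms form a ring of five atoms at the saddle point, and the path considered is the one with the formyl group s-cis to the reacting C8-C3 double bond.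

From the structures alone, the forecaster reasoned that the formyl group should stay conjugated with the alkene and should help the alkene to accept electron density from the dipole. It expected a price for bonding O9 to a carbon that becomes quaternary, and it expected that price to push the barrier above that of a simple terminal alkene. For the reaction energy, the forecaster argued that two pi bonds would be traded for two sigma bonds in a ring of little tension. It thought that the quaternary centre and the lost conjugation of the aldehyde would take something away from that release.

A convention is needed before any energy is quoted: the level is ωB97M-V/def2-TZVP//B3LYP-D3(BJ)/def2-SVP in the gas phase and the energies are given in electronic energy, unless something else is named; a barrier is counted from the separated molecules. For the climb to the saddle point the calculation gives a barrier in electronic energy above the separated molecules at ωB97M-V/def2-TZVP//B3LYP-D3(BJ)/def2-SVP in the gas phase that comes to 8.2 kcal/mol. On this quantity, the blind forecast of 13.0 kcal/mol for the barrier in electronic energy above the separated molecules at ωB97M-V/def2-TZVP//B3LYP-D3(BJ)/def2-SVP in the gas phase was 4.8 kcal/mol too high. The product side comes with a reaction energy in electronic energy between the separate, relaxed molecules of the two sides at ωB97M-V/def2-TZVP//B3LYP-D3(BJ)/def2-SVP in the gas phase that comes to -57.2 kcal/mol. The blind forecast of -42.0 kcal/mol for the reaction energy in electronic energy between the separate, relaxed molecules of the two sides at ωB97M-V/def2-TZVP//B3LYP-D3(BJ)/def2-SVP in the gas phase was 15.2 kcal/mol too high.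

The same saddle point can be quoted from another starting point. The two partners form a complex on their way to each other, and counting from it yields a barrier in electronic energy above the complex of the two partners at ωB97M-V/def2-TZVP//B3LYP-D3(BJ)/def2-SVP in the gas phase that comes to 12.6 kcal/mol. At the level of the geometries, counted from the complex of the two partners the barrier in electronic energy at B3LYP-D3(BJ)/def2-SVP in the gas phase is 5.9 kcal/mol higher than counted from the separated molecules. One caution: in a basis of this size each partner borrows the other's basis functions once the two are close, which lowers the complex and the transition state by a few kcal/mol against the separated molecules (basis-set superposition).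

Next comes the level of theory, with the geometries kept fixed: the barrier in electronic energy above the separated molecules in the gas phase, always with the saddle point and the minima on both sides as optimised at B3LYP-D3(BJ)/def2-SVP, comes to 2.3 kcal/mol at B3LYP-D3(BJ)/def2-SVP, 2.9 kcal/mol at PBE0-D3(BJ)/def2-SVP, 7.2 kcal/mol at ωB97X-D/def2-SVP and 8.2 kcal/mol at ωB97M-V/def2-TZVP. Set against the geometry's own level, in electronic energy in the gas phase, the change from B3LYP-D3(BJ)/def2-SVP to PBE0-D3(BJ)/def2-SVP//B3LYP-D3(BJ)/def2-SVP moves the barrier, counted from the separated molecules, by 0.6 kcal/mol, which counts as about the same. For the range-separated functional in the same basis, in electronic energy in the gas phase, the change from B3LYP-D3(BJ)/def2-SVP to ωB97X-D/def2-SVP//B3LYP-D3(BJ)/def2-SVP raises the barrier, counted from the separated molecules, by 4.9 kcal/mol.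

The medium is the remaining variable that was examined, through two continuum models for each of two solvents. For toluene, going from the gas phase to a conductor-like polarizable continuum model of toluene at B3LYP-D3(BJ)/def2-SVP, in electronic energy, raises the barrier, counted from the separated molecules, by 1.4 kcal/mol, and going from the gas phase to the SMD (solvation model based on density) continuum model of toluene at B3LYP-D3(BJ)/def2-SVP, in electronic energy, moves the barrier, counted from the separated molecules, by 0.8 kcal/mol, which counts as about the same. For acetonitrile, going from the gas phase to a conductor-like polarizable continuum model of acetonitrile at B3LYP-D3(BJ)/def2-SVP, in electronic energy, raises the barrier, counted from the separated molecules, by 2.7 kcal/mol, and going from the gas phase to the SMD (solvation model based on density) continuum model of acetonitrile at B3LYP-D3(BJ)/def2-SVP, in electronic energy, raises the barrier, counted from the separated molecules, by 1.6 kcal/mol.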